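`C[C:6](C)=[N+:8]=[N-:1].COC[CH:2]=[C:4](C)C`

Two bonds have to be made in this step, C6-C2 and N1-C4: `C[C:6](C)=[N+:8]=[N-:1].COC[CH:2]=[C:4](C)C>>COC[CH:2]1[C:6](C)(C)[N:8]=[N:1][C:4]1(C)C`. Nothing in the drawing is broken outright. C6-N8 drops to a single bond, and C2-C4 drops to a single bond as well. As drawn, from left to right, this step is a 1,3-dipolar cycloaddition of a diazo compound to an alkene.

From a synthetic chemist's seat, the drawing is easy to read. C6 carries two methyl groups and sits at one end of the diazo unit, with N1 at the other end. C2 carries a hydrogen and the methoxymethyl group, and C4 carries two methyl groups. In the product, C2, C6, N8, N1 and C4 make up a five-membered ring, with a double bond left between the two nitrogens.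

The saddle point and the minima on both sides were optimised at B3LYP-D3(BJ)/def2-SVP, and every other level here is a single point on those structures. How high is the barrier at each level? And how far does each value lie from the one at the level of the geometry?

The setting, unless another is named: electronic energy, B3LYP-D3(BJ)/def2-SVP, the gas phase, with a barrier measured from the separated molecules. The starting value for this pair of molecules is a 9.7 kcal/mol barrier above the separated molecules, in electronic energy at B3LYP-D3(BJ)/def2-SVP in the gas phase. A single point that keeps the basis set and changes the functional brings a 9.8 kcal/mol barrier above the separated molecules, in electronic energy at PBE0-D3(BJ)/def2-SVP//B3LYP-D3(BJ)/def2-SVP in the gas phase. Keeping the functional of the geometry and changing the basis set, the calculation gives a 13.8 kcal/mol barrier above the separated molecules, in electronic energy at B3LYP-D3(BJ)/def2-TZVP//B3LYP-D3(BJ)/def2-SVP in the gas phase. On that basis set, a further level comes to a 15.6 kcal/mol barrier above the separated molecules, in electronic energy at M06-2X/def2-TZVP//B3LYP-D3(BJ)/def2-SVP in the gas phase. Another level, with a basis set of its own, yields a 14.0 kcal/mol barrier above the separated molecules, in electronic energy at ωB97X-D/6-311+G(d,p)//B3LYP-D3(BJ)/def2-SVP in the gas phase. The remaining single point comes out as a 20.2 kcal/mol barrier above the separated molecules, in electronic energy at B3LYP/6-31G(d)//B3LYP-D3(BJ)/def2-SVP in the gas phase.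

Now the far end of the path, the finished ring against the two starting molecules. Here the starting value is a -37.4 kcal/mol reaction energy between the separate, relaxed molecules of the two sides, in electronic energy at B3LYP-D3(BJ)/def2-SVP in the gas phase. The next level brings a -44.9 kcal/mol reaction energy between the separate, relaxed molecules of the two sides, in electronic energy at PBE0-D3(BJ)/def2-SVP//B3LYP-D3(BJ)/def2-SVP in the gas phase. Then comes a -32.2 kcal/mol reaction energy between the separate, relaxed molecules of the two sides, in electronic energy at B3LYP-D3(BJ)/def2-TZVP//B3LYP-D3(BJ)/def2-SVP in the gas phase. After it stands a -40.5 kcal/mol reaction energy between the separate, relaxed molecules of the two sides, in electronic energy at M06-2X/def2-TZVP//B3LYP-D3(BJ)/def2-SVP in the gas phase. The next entry is a -44.5 kcal/mol reaction energy between the separate, relaxed molecules of the two sides, in electronic energy at ωB97X-D/6-311+G(d,p)//B3LYP-D3(BJ)/def2-SVP in the gas phase. The remaining level brings a -29.3 kcal/mol reaction energy between the separate, relaxed molecules of the two sides, in electronic energy at B3LYP/6-31G(d)//B3LYP-D3(BJ)/def2-SVP in the gas phase.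

Back to the barrier, and to the distance of each level from the level of the geometry. Start with the level that shares its basis set: going from B3LYP-D3(BJ)/def2-SVP to PBE0-D3(BJ)/def2-SVP//B3LYP-D3(BJ)/def2-SVP, in electronic energy in the gas phase, moves the barrier, counted from the separated molecules, by 0.1 kcal/mol: the two values count as about the same. Next comes the change of basis set alone: going from B3LYP-D3(BJ)/def2-SVP to B3LYP-D3(BJ)/def2-TZVP//B3LYP-D3(BJ)/def2-SVP, in electronic energy in the gas phase, raises the barrier, counted from the separated molecules, by 4.1 kcal/mol. Then the second level on that basis set: going from B3LYP-D3(BJ)/def2-SVP to M06-2X/def2-TZVP//B3LYP-D3(BJ)/def2-SVP, in electronic energy in the gas phase, raises the barrier, counted from the separated molecules, by 5.9 kcal/mol. The level with a basis set of its own comes next: going from B3LYP-D3(BJ)/def2-SVP to ωB97X-D/6-311+G(d,p)//B3LYP-D3(BJ)/def2-SVP, in electronic energy in the gas phase, raises the barrier, counted from the separated molecules, by 4.3 kcal/mol. And for the remaining single point, going from B3LYP-D3(BJ)/def2-SVP to B3LYP/6-31G(d)//B3LYP-D3(BJ)/def2-SVP, in electronic energy in the gas phase, raises the barrier, counted from the separated molecules, by 10.5 kcal/mol.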